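Which bonds have to be made and broken in `N#Cc1ccc([C:1](=[CH:4]/[CH:8]=[CH2:6])/[CH:3]=[CH:11]\[CH3:9])cc1>>N#Cc1ccc([C:1](/[CH:4]=[CH:8]\[CH3:6])=[CH:3]/[CH:11]=[CH2:9])cc1`? As drawn, H9-C9 breaks and H9-C6 forms, so H9 passes from the methyl end of a carbon chain to its methylene end. As drawn, from left to right, this step is a [1,7]-sigmatropic hydrogen shift.

What else has to change along the way? The chain runs C9, C11, C3, C1, C4, C8, C6, and C1 also carries the benzene ring with the cyano group. C9-C11 rises to a double bond, C3-C1 rises to a double bond and C4-C8 rises to a double bond. C11-C3 drops to a single bond, C1-C4 drops to a single bond and C8-C6 drops to a single bond. With the labels taken away, the two sides are one and the same molecule.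

Two things are still open. How high is the saddle point between these two sides, and what does that number look like at each level of theory? To answer that, one must know where the geometries come from. The saddle point and the minima on both sides were optimised at B3LYP-D3(BJ)/def2-SVP, and each further level is a single point on those geometries. The level is B3LYP-D3(BJ)/def2-SVP in the gas phase and the energies are given in electronic energy, unless something else is named; a barrier is counted from the reactant at its lowest located minimum.

For the height of the saddle point, the calculation finds a barrier of 20.9 kcal/mol in electronic energy above the reactant at its lowest located minimum at B3LYP-D3(BJ)/def2-SVP in the gas phase. The step itself comes out with a reaction energy of 0.0 kcal/mol in electronic energy between the separate, relaxed molecules of the two sides at B3LYP-D3(BJ)/def2-SVP in the gas phase.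

What happens when the functional is kept and the basis set is changed? The step then has a barrier of 22.8 kcal/mol in electronic energy above the reactant at its lowest located minimum at B3LYP-D3(BJ)/def2-TZVP//B3LYP-D3(BJ)/def2-SVP in the gas phase. In electronic energy in the gas phase, the change from B3LYP-D3(BJ)/def2-SVP to B3LYP-D3(BJ)/def2-TZVP//B3LYP-D3(BJ)/def2-SVP raises the barrier, counted from the reactant at its lowest located minimum, by 1.9 kcal/mol. Its energy balance stands as a reaction energy of 0.0 kcal/mol in electronic energy between the separate, relaxed molecules of the two sides at B3LYP-D3(BJ)/def2-TZVP//B3LYP-D3(BJ)/def2-SVP in the gas phase.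

And when the basis set is kept and the functional is changed? Now the saddle point lies at a barrier of 23.4 kcal/mol in electronic energy above the reactant at its lowest located minimum at ωB97X-D/def2-SVP//B3LYP-D3(BJ)/def2-SVP in the gas phase. In electronic energy in the gas phase, the change from B3LYP-D3(BJ)/def2-SVP to ωB97X-D/def2-SVP//B3LYP-D3(BJ)/def2-SVP raises the barrier, counted from the reactant at its lowest located minimum, by 2.6 kcal/mol. The balance of the step reads as a reaction energy of 0.0 kcal/mol in electronic energy between the separate, relaxed molecules of the two sides at ωB97X-D/def2-SVP//B3LYP-D3(BJ)/def2-SVP in the gas phase.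

Two levels remain, and each has a functional and a basis set of its own. What does the next of them give? Its answer is a barrier of 25.2 kcal/mol in electronic energy above the reactant at its lowest located minimum at M06-2X/6-311+G(d,p)//B3LYP-D3(BJ)/def2-SVP in the gas phase. Beside that stands a reaction energy of 0.0 kcal/mol in electronic energy between the separate, relaxed molecules of the two sides at M06-2X/6-311+G(d,p)//B3LYP-D3(BJ)/def2-SVP in the gas phase. In electronic energy in the gas phase, the change from B3LYP-D3(BJ)/def2-SVP to M06-2X/6-311+G(d,p)//B3LYP-D3(BJ)/def2-SVP raises the barrier, counted from the reactant at its lowest located minimum, by 4.4 kcal/mol.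

What of the last one? Here the step has a barrier of 27.3 kcal/mol in electronic energy above the reactant at its lowest located minimum at ωB97M-V/def2-TZVP//B3LYP-D3(BJ)/def2-SVP in the gas phase. Its balance comes to a reaction energy of 0.0 kcal/mol in electronic energy between the separate, relaxed molecules of the two sides at ωB97M-V/def2-TZVP//B3LYP-D3(BJ)/def2-SVP in the gas phase. In electronic energy in the gas phase, the change from B3LYP-D3(BJ)/def2-SVP to ωB97M-V/def2-TZVP//B3LYP-D3(BJ)/def2-SVP raises the barrier, counted from the reactant at its lowest located minimum, by 6.4 kcal/mol.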